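In `C[C:3](=[O:1])[C@H:8](c1ccco1)[SiH3:2]>>C/[C:3]([O:1][SiH3:2])=[CH:8]/c1ccco1` one bond has to be made, Si2-O1, and one has to be broken, Si2-C8. The reactant, `C[C:3](=[O:1])[C@@H:8]([SiH3:2])c1ccco1`, is a ketone: C3 carries a methyl group, a double bond to O1 and a bond to C8. C8 is a stereocentre with four different neighbours: C3, Si2, one hydrogen and a furan ring, joined through the ring carbon next to the ring oxygen. The product, `C/C(=C/c1ccco1)O[SiH3]`, is a silyl enol ether. As drawn, from left to right, this step is a 1,3-shift of a silyl group from carbon to oxygen.

Reading along the reacting atoms of the reactant, Si2 is bonded to C8, C8 to C3, and C3 to O1. O1 has C3 as its sole neighbour there, and no bond joins it to Si2. The silyl group moves as a unit in the drawing: Si2 carries three hydrogens on both sides of the arrow. As Si2-C8 breaks, C8 goes from four neighbours to three. As Si2-O1 forms, O1 goes from one neighbour to two. C3 keeps its three neighbours, and its bonds are redrawn. C3-O1 drops to a single bond. C8-C3 rises to a double bond. The stereocentre at C8 is gone in the product, and the new double bond is drawn with a defined configuration.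

The groups at the reacting atoms stay where they are. The methyl group remains on C3, and the hydrogen and the furan ring remain on C8. O1 carries no group beyond C3 and, in the product, Si2. The furan ring has five ring atoms, four carbons and one oxygen, and none of its bonds changes between the two drawings. In the product the ring stands directly on the new double bond, through C8. No atom bears a formal charge in either structure.

How far a bond has come means the share that it has made of its change in Wiberg bond order between the path's two ends; energies are electronic, at B3LYP-D3(BJ)/def2-SVP, in the gas phase, counted from the minimum at the reactant end of the path. The barrier comes to 32.5 kcal/mol, the reaction energy to -10.8 kcal/mol. The saddle point in numbers: Si2-O1 1.95 Å (bond order 0.43) and Si2-C8 2.30 Å (bond order 0.39). There the two forming and breaking bonds have come 54% of their way on the mean; in its class, 171 steps computed alike, the median is 54% and eight of ten lie between 52% and 55%: this step lies at that median. Up to a reaction energy of -7.8 kcal/mol, their median, these steps make up the more downhill half, with saddle points at a median of 53%; the other half at 55%: in this class the bonds have come less far at the saddle points of the more downhill steps; this step is of the more downhill half. Beside two other classes computed alike, from the most downhill on, each with its median reaction energy and the median of how far the bonds have come at its saddle points: a ring closure of an N-imidoyl nitrile imine to a 4H-1,2,4-triazole, 39 steps: -50.8 kcal/mol, 11%; an electrocyclic ring opening of a cyclobutene, 210 steps: -9.5 kcal/mol, 45%; this step's class, 171 steps: -7.8 kcal/mol, 54%. Within 2 points of the median of this step's class: there lie eight of ten or more of its steps, and so much a next step of the class has to allow for; less far the more downhill that next step is.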